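`CC(C)(c1cccc(Cl)c1)[C:8]#[CH:3].C[S:7][OH:5]>>CC(C)(c1cccc(Cl)c1)/[CH:8]=[CH:3]/[S@:7](C)=[O:5]`

`CC(C)(F)[C:8]#[CH:3].C[S:7][OH:5]>>CC(C)(F)/[CH:8]=[CH:3]/[S@:7](C)=[O:5]`

One class holds both reactions shown: taken from left to right as drawn, either one is a syn addition of a sulfenic acid to an alkyne over five centres, giving the vinyl sulfoxide.

The 3-chlorophenyl member and the fluoro member share one sulfenic acid on the left-hand side, and each pairs it with a terminal alkyne. The acid carries a methyl group on S7, with O5 bonded to S7 and H5 bonded to O5. The alkyne ends in C3, which bears a hydrogen and is triple-bonded to C8, and C8 is bonded to a carbon that holds two methyl groups. The right-hand side of each member is one molecule, the vinyl sulfoxide. Two bonds are new there: C8-H5 forms, placing H5 on carbon, and C3-S7 forms, joining the two molecules of the left-hand side. O5-H5 is gone. C8-C3 is drawn triple on the left-hand side and double on the right-hand side, and O5 is drawn with a double bond to S7.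

The one group that differs is the fourth substituent on the carbon next to C8. In the 3-chlorophenyl member that carbon carries a benzene ring with chlorine meta to the point of attachment; in the fluoro member it carries a fluorine atom. On both sides of both members the group stands on that same carbon, bonded to no atom whose bonds change, with that carbon between it and C8.

Right-hand side less left-hand side, taken between the separate, relaxed molecules of the two sides: that is either member's reaction energy; neither the kind of energy nor the medium changes: each number is an electronic reaction energy in the gas phase; at neither level is a structure relaxed again: reactants and products stand as optimised at B3LYP-D3(BJ)/def2-SVP; reaction energies are ranked with their signs, the more negative being the lower, and not ranked at 1.0 kcal/mol or less apart.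

The 3-chlorophenyl member's reaction energy at B3LYP-D3(BJ)/def2-SVP amounts to -26.5 kcal/mol, the fluoro member's to -29.6 kcal/mol, so that the fluoro member lies 3.1 kcal/mol lower.

The 3-chlorophenyl member has a reaction energy of -32.7 kcal/mol at B3LYP-D3(BJ)/def2-TZVP, the fluoro member one of -35.7 kcal/mol: the fluoro member is lower in reaction energy by 3.0 kcal/mol.

The difference, the fluoro member's reaction energy less the 3-chlorophenyl member's, is what a formal exchange would cost or give: the fluoro member's reaction forwards together with the 3-chlorophenyl member's backwards.

Putting B3LYP-D3(BJ)/def2-TZVP in place of B3LYP-D3(BJ)/def2-SVP shifts the 3-chlorophenyl member's reaction energy by -6.2 kcal/mol and the fluoro member's by -6.1 kcal/mol: the difference goes from -3.1 kcal/mol to -3.0 kcal/mol, a change of 0.1 kcal/mol.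

For 217 pairs from 172 reactions of the class, a pair's difference changes by a median of 0.4 kcal/mol, against 5.9 kcal/mol for a reaction energy alone, both as sizes; in eight pairs out of ten the change is 1.2 kcal/mol or less; for the 144 pairs that can be ranked at B3LYP-D3(BJ)/def2-SVP, the ranking at B3LYP-D3(BJ)/def2-TZVP is the same in 120, reversed in none and too close to call in 24; this pair was itself counted.

In the case of one more pair from this class, take the difference as it stands at B3LYP-D3(BJ)/def2-SVP and use that value at B3LYP-D3(BJ)/def2-TZVP: eight pairs out of ten stay within 1.2 kcal/mol; of the 144 ranked pairs the ranking survives in 120; the 0.4 kcal/mol of a difference compares with 5.9 kcal/mol for a reaction energy on its own: at least double; the counts compare one setting with the other and give no verdict on either level.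

For this pair the rule is off by 0.1 kcal/mol, a miss within the 1.2 kcal/mol that covers eight pairs in ten; and the fluoro member keeps the lower reaction energy from B3LYP-D3(BJ)/def2-SVP to B3LYP-D3(BJ)/def2-TZVP.

How often such an estimate holds was counted on some computed cases of the class; for further cases it may hold less often.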